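How far along its path does the saddle point of this step lie, and does it stand where the others of its class stand?

Start at the reactant end of the path, before any bond has started to change. With labels on the reacting atoms, the step reads `COC(OC)[C:6]1=[C:4](C)[C:8](=O)[C:1](=[O:7])[O:9]1>>COC(OC)[C:6]([C:4](C)=[C:8]=O)=[O:9].[C-:1]#[O+:7]`. As drawn, from left to right, this step is a loss of carbon monoxide from a furan-2,3-dione to an alpha-oxoketene.

The reactant, `COC(OC)[C:6]1=[C:4](C)[C:8](=O)[C:1](=[O:7])[O:9]1`, is a five-membered ring, and it pays to walk round it atom by atom. O9 is the ring oxygen, joined on one side to C1 and on the other to C6. C1 is a carbonyl carbon, double-bonded to O7 outside the ring. Next to C1 stands C8, another carbonyl carbon, and its oxygen stays double-bonded to it on both sides of the arrow. C8 is joined to C4, and C4 is double-bonded to C6. C6 is joined to O9, so the ring closes there.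

Now the groups. C4 carries a methyl group. C6 carries a dimethoxymethyl group: one carbon with one hydrogen and two methoxy groups on it. C1, C8 and O9 carry no group beyond the oxygens already named.

Read across the arrow. Two bonds break: O9-C1 breaks, and C1-C8 breaks. These are the two bonds that tie C1 into the ring, so C1 departs with O7 as carbon monoxide, `[C-:1]#[O+:7]`, drawn with a formal minus on C1 and a formal plus on O7. C1-O7 rises to a triple bond. No pair of atoms that was unbonded in the reactant ends up bonded.

The other four ring atoms open into a chain, `COC(OC)[C:6](=[O:9])[C:4](C)=[C:8]=O`. O9-C6 rises to a double bond, which makes O9 a carbonyl oxygen on C6. C4-C6 drops to a single bond. C8-C4 rises to a double bond, and C8 then has a double bond to C4 on one side and to its own oxygen on the other. The methyl group stays on C4 and the dimethoxymethyl group stays on C6.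

All five ring bonds are on this list of changes, and C1-O7 outside the ring makes the sixth. The two bonds to watch along the path are O9-C1 and C1-C8.

At B3LYP-D3(BJ)/def2-SVP in the gas phase: electronic energies, counted from the minimum at the reactant end of the path; a bond's progress is the share made of its change in Wiberg bond order between the path's two ends. 29.6 kcal/mol is the barrier, +18.4 kcal/mol the reaction energy. The saddle point in numbers: O9-C1 2.10 Å (bond order 0.23) and C1-C8 2.09 Å (bond order 0.35). There the two breaking bonds have come 69% of their way on the mean; in its class, 158 steps computed alike, the median is 69% and eight of ten lie between 65% and 74%: this step lies inside that span. These steps split at their median reaction energy, +18.8 kcal/mol: the less uphill half has its saddle points at a median of 67%, the other half at 72%: in this class the bonds have come less far at the saddle points of the less uphill steps; this step is of the less uphill half. Beside two other classes computed alike, from the most downhill on, each with its median reaction energy and the median of how far the bonds have come at its saddle points: 118 steps of the kind a 1,3-dipolar cycloaddition of a nitrile oxide to an alkyne: -76.2 kcal/mol, 18%; 36 steps of the kind a transfer of two hydrogens from an amine borane to an imine: -19.1 kcal/mol, 38%; this step's own class, 158 steps: +18.8 kcal/mol, 69%. Over the steps of this step's class the bond in O9-C1's place is the further along at the saddle point in 78 of every 100, the one in C1-C8's place in 0; in 22 the two are level or no call can be made; in this step O9-C1 is the further along. Within 5 points of the median of this step's class: there lie eight of ten or more of its steps, and so much a next step of the class has to allow for; less far the less uphill that next step is.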